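`Cl[C:7](=[CH2:2])[CH:3]=[O:6].C1C[CH:8]=[CH:9]O1`

The ring in which the bonds change holds six reacting atoms at the saddle point: C2, C7, C3, O6, C8 and C9. They come from the two molecules on the left of this reaction: `Cl[C:7](=[CH2:2])[CH:3]=[O:6].C1C[CH:8]=[CH:9]O1>>Cl[C:7]1=[CH:3][O:6][C@H:8]2CCO[C@H:9]2[CH2:2]1`. The step drawn here, read from left to right, is a hetero-Diels-Alder reaction of a heterodiene with an alkene.

What are the two molecules? The one drawn as `[CH2:2]=[C:7](Cl)[CH:3]=[O:6]` is an aldehyde. Its oxygen O6 is double-bonded to C3, C3 is joined by a single bond to C7, and C7 is double-bonded to C2. The chain O6, C3, C7, C2 is therefore the heterodiene, with a double bond at each end. The one drawn as `[CH:8]1=[CH:9]OCC1` is a five-membered ring of four carbons and one oxygen. Its only double bond joins C8 and C9, and this is the alkene.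

What do the reacting atoms bear? C7 carries the chlorine atom. C3 carries one hydrogen, as the carbon of the aldehyde group. C2 carries two hydrogens and is a methylene end. O6 carries no further group. In the ring molecule, C9 is bonded to the ring oxygen and carries one hydrogen. C8 is bonded to a ring methylene group and also carries one hydrogen. The two alkene carbons thus differ in their neighbours: an oxygen beside C9, a carbon beside C8.

Which bonds form? There are two. C2-C9 forms between the methylene end and the alkene carbon that bears the ring oxygen. O6-C8 forms between the aldehyde oxygen and the alkene carbon beside the ring methylene group.

What becomes of the remaining bonds in the ring? C7-C3 rises to a double bond. C2-C7 drops to a single bond. C3-O6 drops to a single bond. C9-C8 drops to a single bond.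

What stands at the end of the step? The product `Cl[C:7]1=[CH:3][O:6][C@H:8]2CCO[C@H:9]2[CH2:2]1` has two fused rings. A six-membered ring runs through C2, C7, C3, O6, C8 and C9, and it shares the bond between C8 and C9 with the original five-membered ring. The chlorine atom stays on C7, which now carries the double bond to C3.

What shape has the ring of reacting atoms at the saddle point? It is endo. A path was followed from that saddle point down to both ends. How far have the two forming bonds come at that point, and where does this step stand in its class?

At B3LYP-D3(BJ)/def2-SVP in the gas phase: electronic energies, counted from the complex of the two partners; a bond's progress is the share made of its change in Wiberg bond order between the path's two ends. 23.7 kcal/mol up to the saddle point, -25.3 kcal/mol from end to end of the path. At the saddle point C2-C9 measures 2.01 Å (bond order 0.47) and O6-C8 measures 2.21 Å (bond order 0.27). On the mean the two forming bonds have come 38% of their way at the saddle point; the 165 steps of its class computed alike show a median of 35%, eight of ten between 28% and 42%: this step lies inside that span. Of these steps the half with a reaction energy of -29.0 kcal/mol or under has its saddle points at a median of 30%, the other half at 39%: in this class the bonds have come less far at the saddle points of the more downhill steps; this step is of the less downhill half. Its class beside two others computed alike, in the order of their median reaction energies; each gives that median and the median of how far the bonds have come at the saddle points: 46 steps of the kind a 1,3-dipolar cycloaddition of a nitrile ylide to an alkyne: -91.5 kcal/mol, 16%; this step's own class, 165 steps: -29.0 kcal/mol, 35%; 143 steps of the kind a [2+2] cycloreversion of a beta-lactone to a ketene and a carbonyl compound: +25.4 kcal/mol, 62%. Over the steps of this step's class the bond in C2-C9's place is the further along at the saddle point in 63 of every 100, the one in O6-C8's place in 0; in 37 the two are level or no call can be made; in this step C2-C9 is the further along.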